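`FC(F)(F)[C:1]#[N+:9][O-:4].COC(=O)[C:7]#[C:3]C(F)(F)F`

The bonds to make are C1-C3 and O4-C7, in `FC(F)(F)[C:1]#[N+:9][O-:4].COC(=O)[C:7]#[C:3]C(F)(F)F>>COC(=O)[c:7]1[o:4][n:9][c:1](C(F)(F)F)[c:3]1C(F)(F)F`. As drawn, from left to right, this step is a 1,3-dipolar cycloaddition of a nitrile oxide to an alkyne. Nothing in the drawing breaks outright: every atom keeps the neighbours it started with and gains new ones or keeps the ones it has.

The nitrile oxide is a chain of three reacting atoms, C1, N9 and O4. C1 carries a trifluoromethyl group and is triple-bonded to N9. N9 carries the formal plus charge, and O4, singly bonded to N9, carries the formal minus charge. The alkyne is internal, with C7 triple-bonded to C3 and a hydrogen on neither carbon. C7 carries a methyl ester group, attached through the ester's carbonyl carbon, and C3 carries another trifluoromethyl group.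

The pairing as drawn joins the nitrile carbon C1 to C3, the alkyne carbon with the trifluoromethyl group, and joins the oxide oxygen O4 to C7, the alkyne carbon with the ester. The ester group and both trifluoromethyl groups stay outside the bond changes as drawn. C1-N9 is a triple bond in the nitrile oxide and a double bond in the product, and C3-C7 likewise goes from a triple bond to a double bond. N9 and O4 stay bonded to each other, drawn with a single bond on both sides, and the formal charges on them are gone.

What is new in the product is an isoxazole ring of five atoms, closed through C1-C3 and O4-C7. C7 now bears O4 and the ester, C3 bears its trifluoromethyl group between C1 and C7, and C1 bears its trifluoromethyl group beside N9, which puts the two trifluoromethyl groups on neighbouring ring carbons.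

Counted from the separated molecules: electronic energies, gas phase, geometries from B3LYP-D3(BJ)/def2-SVP throughout. This step's barrier is 13.2 kcal/mol at B3LYP/def2-SVP and 6.7 kcal/mol at B3LYP-D3(BJ)/def2-SVP: it moves by -6.5 kcal/mol. In its class, 107 steps computed alike, the same change comes to -6.7 kcal/mol in the median and to between -8.5 kcal/mol and -5.2 kcal/mol in eight of ten: this step lies inside that span. The barrier at B3LYP/def2-SVP with the class's median added came within 1.8 kcal/mol of the barrier at B3LYP-D3(BJ)/def2-SVP in eight of ten or more of these steps: allow for as much on a next step of the class. On this step itself 13.2 kcal/mol with the median added gives 6.5 kcal/mol, 0.2 kcal/mol from the 6.7 kcal/mol at B3LYP-D3(BJ)/def2-SVP: within that allowance.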